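`CC(=O)[N-:5]/[N+:7](C)=[N:4]/C(F)F.FC(F)(F)[C:3]#[CH:9]>>CC(=O)[N:5]1[N:7](C)[N:4](C(F)F)[CH:9]=[C:3]1C(F)(F)F`

`CC(=O)[N-:5]/[N+:7](C)=[N:4]/C(F)F.FC(F)[C:3]#[CH:9]>>CC(=O)[N:5]1[N:7](C)[N:4](C(F)F)[CH:9]=[C:3]1C(F)F`

One class holds both reactions shown: taken from left to right as drawn, either one is a 1,3-dipolar cycloaddition of an azimine to an alkyne.

One atom separates the two drawings: the group on C3 carries three fluorines in the trifluoromethyl member, and two fluorines and a hydrogen in the difluoromethyl member. On the left-hand side of each reaction stand two separate molecules. One is the same azimine in both members, a chain of three nitrogens: N5 carries an acetyl group and a negative charge, N7 carries a methyl group and a positive charge, and N4, double-bonded to N7, carries a difluoromethyl group. That group on N4 is not the one that is changed. The partner is a terminal alkyne, with a hydrogen on C9 and the changed group on C3. On the right-hand side stands one molecule, a neutral five-membered ring running N5, N7, N4, C9, C3 and back to N5. Two bonds are new there: N4-C9 and N5-C3. N4-N7 drops to a single bond, and the triple bond C9-C3 is a double bond in the ring. No atoms bonded on the left are parted on the right, and the charges on N5 and N7 are gone. The changed group sits directly on C3 on both sides, an atom whose bonds change: on an alkyne carbon on the left, and on a ring carbon bonded to N5 and C9 on the right. The fluorine or hydrogen that differs stands on the carbon attached to C3.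

In the solvent model no structure is relaxed again: reactants and products stand as optimised in the gas phase; lower means more negative or less positive, and a lower member is named only where the two differ by more than 1.0 kcal/mol; only the medium changes; the reaction energies stay electronic and at B3LYP-D3(BJ)/def2-SVP; for both members the reaction energy is taken between the separate, relaxed molecules of the two sides, right-hand side less left-hand side.

In the gas phase the trifluoromethyl member shows a reaction energy of -72.5 kcal/mol, the difluoromethyl member one of -72.1 kcal/mol, 0.4 kcal/mol from each other: no lower member is named.

The reaction energies in a conductor-like polarizable continuum model of acetonitrile are -71.0 kcal/mol (the trifluoromethyl member) and -68.2 kcal/mol (the difluoromethyl member), so that the trifluoromethyl member lies 2.8 kcal/mol lower.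

Run the difluoromethyl member's reaction forwards and the trifluoromethyl member's backwards, on paper: the energy of that exchange is the difluoromethyl member's reaction energy less the trifluoromethyl member's.

The shifts from the gas phase to the conductor-like model of acetonitrile are +1.5 kcal/mol (the trifluoromethyl member) and +3.9 kcal/mol (the difluoromethyl member); with its sign, the difference is +0.4 kcal/mol before and +2.8 kcal/mol after the change, 2.4 kcal/mol apart.

In this class, where 570 pairs of 377 reactions are counted, a pair's difference changes by a median of 1.4 kcal/mol, against 6.7 kcal/mol for a reaction energy alone, both as sizes; in eight pairs out of ten the change is 3.1 kcal/mol or less; a lower member can be named in the gas phase in 447 pairs: in the conductor-like model of acetonitrile the same member is lower in 399, the other in 4, and the call is too close in 44; this pair is one of the pairs counted for the class.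

If a further pair from the class is to be judged, the difference in the conductor-like model of acetonitrile can be put equal to the one in the gas phase, a rule that is off by 3.1 kcal/mol or less eight times out of ten; the ranking is kept in 399 of 447 ranked pairs; a difference changes by 1.4 kcal/mol in the median, a reaction energy on its own shifts by 6.7 kcal/mol: at least twice as much; the 3.1 kcal/mol reflects how the differences scatter, not how accurate the continuum model is.

The rule, applied to this pair, misses by 2.4 kcal/mol, within the 3.1 kcal/mol allowed; in the gas phase no lower member can be named, while in the conductor-like model of acetonitrile the trifluoromethyl member lies lower.

How often such an estimate holds was counted on some computed cases of the class; for further cases it may hold less often.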